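On seeing `C=[C:5](C)[N:3](O)[CH2:8][N:7](C)C>>O[N:3]=[CH2:8].C=[C:5](C)[N:7](C)C`, the forecaster thought of a four-centre exchange. As drawn, C5 carries a terminal methylene, a methyl group and N3. N3 carries the hydroxyl group and is joined to C8. C8 links N3 to N7, and N7 bears two methyl groups. In the step, N7-C5 forms, C5-N3 breaks, N7-C8 breaks and C8-N3 rises to a double bond. One product keeps the hydroxyl group on N3, and the other has N7 on C5 with the terminal methylene still in place. The reacting atoms C5, N3, C8 and N7 make a ring of four.

The forecaster pictured N7 walking from C8 to C5 while N3 let go of C5. It reasoned that a shift through so small a ring would be costly because the orbitals would overlap poorly. The forecaster argued that C5 would have to be attacked from the side while it still held its terminal methylene. Several features should soften that cost. The forecaster judged N7 a good nucleophile. It thought the hydroxyl group would make N3 a reasonable leaving group. The forecaster mistakenly reasoned that C5-N3 would be weak from the start, though this vinylic, enamine-type bond is not a weak one. C8 was thought to be easily converted into an imine carbon. The forecaster concluded that the concerted ring would still demand distortion. The forecaster judged the barrier from this balance of costs and reliefs. The forecaster expected C5-N3 and N7-C8 to stretch by the same amount. The forecaster expected a central transition state on balance.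

For the numbers, energies are given in electronic energy at ωB97M-V/def2-TZVP//B3LYP-D3(BJ)/def2-SVP in the gas phase, unless something else is named, and a barrier is counted from the minimum at the reactant end of the path. How high is the climb over this ring of four atoms? On the geometries optimised at B3LYP-D3(BJ)/def2-SVP, the saddle point's and those of the minima on both sides, the barrier in electronic energy above the minimum at the reactant end of the path in the gas phase comes to 64.0 kcal/mol at B3LYP-D3(BJ)/def2-SVP, 61.1 kcal/mol at M06-2X/def2-TZVP and 59.9 kcal/mol at ωB97M-V/def2-TZVP. The blind forecast of 42.0 kcal/mol for the barrier in electronic energy above the minimum at the reactant end of the path at ωB97M-V/def2-TZVP//B3LYP-D3(BJ)/def2-SVP in the gas phase lies 17.9 kcal/mol under the calculated value.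

Next come the bonds that are being pulled apart. The optimised structures have C5-N3 at 1.41 Å at the reactant end of the path and C5-N3 at 1.88 Å at the transition state. The forecast of 1.95 Å for C5-N3 is 0.07 Å longer than the calculated value and counts as a hit. The other breaking bond has N7-C8 at 1.44 Å at the reactant end of the path and N7-C8 at 1.55 Å at the transition state. The forecast of 1.95 Å for N7-C8 is 0.40 Å longer than the calculated value. Side by side, N7-C8 at the transition state, 1.55 Å, is shorter than C5-N3, 1.88 Å. The guess that the two would stretch by the same amount does not hold, as C5-N3 stretches more. For the forming bond, the computed path has N7-C5 at 1.61 Å at the transition state and N7-C5 at 1.38 Å at the product end of the path.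

Turning from lengths, bond orders are Wiberg bond orders in the IAO basis and charges are IAO charges, at B3LYP-D3(BJ)/def2-SVP. The saddle point carries N7-C5 with a bond order of 0.78 at the transition state, C5-N3 with a bond order of 0.50 and N7-C8 with a bond order of 0.84. The nitrogen N7 carries -0.24 e on N7 at the reactant end of the path and 0.00 e on N7 at the transition state. The other nitrogen carries -0.07 e on N3 at the reactant end of the path and -0.27 e on N3 at the transition state.

How far has each bond come? In the calculation, N7-C5 stands at 65% of its change in bond order, while C5-N3 stands at 55% of its change in bond order. N7-C8 stands at 18% of its change in bond order. N7-C5 is further along than N7-C8 at the transition state, and C5-N3 is further along than N7-C8 at the transition state. Along the path N7-C5 changes before N7-C8, and along the path the bonds change in one stage. On average the three forming and breaking bonds stand at 46% of their change in bond order at the transition state. The blind forecast that the transition state would be central holds: this is a central transition state.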